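Could you walk me through what changes in this step, and how far one computed number for it can be carried over to another step?

Look first at what sits beside the reacting atoms in `CS[C:7](=[S:9])[O:5][CH2:3][CH2:1]c1cccc(C#N)c1>>CS[C:7]([SH:9])=[O:5].N#Cc1cccc([CH:1]=[CH2:3])c1`: C1 carries H1 and a benzene ring with a cyano group in the meta position, C3 is a methylene carbon, and C7 carries a methylthio group.

The step drawn here, read from left to right, is a Chugaev elimination.

The molecule on the left, `CS[C:7](=[S:9])[O:5][CH2:3][CH2:1]c1cccc(C#N)c1`, has a chain running from C1 through C3 and O5 to C7, and C7 holds S9 by a double bond. On the right stand two molecules. The first, `[CH2:3]=[CH:1]c1cccc(C#N)c1`, is a styrene with the cyano group on its ring, and C1 and C3 make up its vinyl group. The second, `CS[C:7](=[O:5])[SH:9]`, is the small molecule built from C7, O5, S9, H1 and the methylthio group.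

Now the bonds. H1 passes from C1 to S9, so H1-S9 forms and H1-C1 breaks. The other bond lost is C3-O5, and that cut separates the two product molecules. C1-C3 rises to a double bond. O5-C7 rises to a double bond, and C7-S9 drops to a single bond. At the transition state the reacting atoms C1, C3, O5, C7, S9 and H1 form a ring of six atoms.

By reaction energy is meant the difference between the separate, relaxed molecules of the two sides; one set of geometries, optimised at B3LYP-D3(BJ)/def2-SVP, serves both levels; the comparison is of electronic energies in the gas phase.

This step's reaction energy is 4.8 kcal/mol at B3LYP/def2-SVP and 13.8 kcal/mol at B3LYP-D3(BJ)/def2-SVP, a shift of +9.0 kcal/mol.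

In this class, with 224 steps counted, shifts run from +5.5 kcal/mol to +10.0 kcal/mol in eight cases of ten, with a median of +7.8 kcal/mol; this step is among those counted and lies inside that span.

On a further step of the class, the reaction energy at B3LYP-D3(BJ)/def2-SVP is estimated as the one at B3LYP/def2-SVP plus 7.8 kcal/mol, with a margin of 2.3 kcal/mol, as far as that span reaches from the median; what the margin covers is the shift's spread among the counted steps, not the error of either level.

Worked on this step, 4.8 kcal/mol plus 7.8 kcal/mol makes 12.6 kcal/mol, where B3LYP-D3(BJ)/def2-SVP gives 13.8 kcal/mol; the difference, 1.2 kcal/mol, is inside the margin; taken over unchanged, the value at B3LYP/def2-SVP would lie 9.0 kcal/mol from the one at B3LYP-D3(BJ)/def2-SVP.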